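A: Start with the drawings. In `[CH2:4]=[CH:9][O:7][C@@H:8]([CH:6]=[CH2:1])OCC`, C8 carries O7, a hydrogen, the vinyl group ending in C1 and an ethoxy group. In `C=CO[C@@H](C=C)c1ccncc1`, the same carbon carries a 4-pyridyl group in place of the ethoxy group.

B: And what must happen to C8 in the step?

A: O7-C8 breaks and C4-C1 forms. C9-O7 rises to a double bond, and C8-C6 rises to a double bond, while C4-C9 and C6-C1 drop to single bonds. The varied group sits on an atom that loses a bond.

B: What would one expect from the structures?

A: The forecaster reasoned that C8 would take on partial positive character as its bond to O7 stretched. The forecaster argued that the ethoxy oxygen should feed lone-pair density into C8. The forecaster judged that the electron-poor 4-pyridyl ring would give weaker help through conjugation. The forecaster concluded that the ethoxy member would have the lower barrier and guessed a size for the gap. Unless something else is named, an energy here is an electronic energy at ωB97M-V/def2-TZVP on geometries from B3LYP-D3(BJ)/def2-SVP in the gas phase, and a barrier is counted from the reactant at its lowest located minimum. On the order of the two computed barriers, the blind forecast that the ethoxy member would have the lower barrier holds: the barrier in electronic energy above the reactant at its lowest located minimum at ωB97M-V/def2-TZVP//B3LYP-D3(BJ)/def2-SVP in the gas phase for the ethoxy member, 29.1 kcal/mol, is lower than that for the 4-pyridyl member, 30.8 kcal/mol.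

B: And the distance between them?

A: In the calculation, the barrier in electronic energy above the reactant at its lowest located minimum at ωB97M-V/def2-TZVP//B3LYP-D3(BJ)/def2-SVP in the gas phase of the ethoxy member lies 1.7 kcal/mol below that of the 4-pyridyl member. The blind forecast of 3.0 kcal/mol for the gap by which the ethoxy member would lie below the other, both barriers taken in electronic energy above the reactant at its lowest located minimum at ωB97M-V/def2-TZVP//B3LYP-D3(BJ)/def2-SVP in the gas phase, came out 1.3 kcal/mol too large, which counts as a hit.

B: Now the transition states. Which bond comes up for C8?

A: O7-C8, with C4-C1 beside it. Bond orders are Wiberg bond orders in the IAO basis and charges are IAO charges, at B3LYP-D3(BJ)/def2-SVP. At the transition state of the ethoxy member, O7-C8 is further along than C4-C1, and O7-C8 is further along than C4-C1 at the transition state of the 4-pyridyl member.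

B: How evenly do the bonds change?

A: The calculation finds that the synchronicity at the transition state of the 4-pyridyl member, 0.63, is larger than that at the transition state of the ethoxy member, 0.56. The two members are about the same in the mean share of their change in bond order that the two forming and breaking bonds have made and the charge on C1, all at the transition state, and the transition state is central in both members.

B: Where does the step end?

A: The step ends at `CCO/C=C/CCC=O` and `O=CCC/C=C/c1ccncc1`. The reaction energy in electronic energy between the separate, relaxed molecules of the two sides at ωB97M-V/def2-TZVP//B3LYP-D3(BJ)/def2-SVP in the gas phase for the 4-pyridyl member, -19.8 kcal/mol, is lower than that for the ethoxy member, -17.0 kcal/mol.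

B: And at the method that made the geometries?

A: The barrier in electronic energy above the reactant at its lowest located minimum at B3LYP-D3(BJ)/def2-SVP in the gas phase for the ethoxy member, 22.6 kcal/mol, is lower than that for the 4-pyridyl member, 24.9 kcal/mol.

B: That leaves the charges on the reacting atoms, beginning with the carbon that carries the group.

A: The charge on C8 at the transition state of the 4-pyridyl member, 0.01 e, is more negative than that at the transition state of the ethoxy member, 0.21 e. For C4, at one end of the new bond, the charge on C4 at the transition state of the ethoxy member, -0.35 e, is more negative than that at the transition state of the 4-pyridyl member, -0.32 e. The charge on O7 at the transition state of the 4-pyridyl member, -0.43 e, is more positive than that at the transition state of the ethoxy member, -0.47 e.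

B: Does the charge on O7 go along with the barrier here?

A: In this pair the lower barrier in electronic energy above the reactant at its lowest located minimum at ωB97M-V/def2-TZVP//B3LYP-D3(BJ)/def2-SVP in the gas phase goes with the more negative charge on O7 at the transition state.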